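As drawn in `Cc1ccc(-[c:5]2[n:3][s:6][c:9](=O)[o:7]2)cc1>>Cc1ccc([C:5]#[N+:3][S-:6])cc1.O=[C:9]=[O:7]`, a para-methylphenyl group sits on C5 of the reactant, and a carbonyl oxygen sits on C9. Both carbons belong to one five-membered ring that holds nitrogen, sulfur and oxygen: C5 is bonded to N3 and O7, N3 to S6, S6 to C9, and C9 to O7. The reactant is a neutral heterocycle, with O7 next to both ring carbons and S6 next to C9 and N3; N3, S6 and O7 carry no substituent. In one reaction step, C5-O7 breaks and S6-C9 breaks, which splits the ring into two molecules. One is carbon dioxide, in which C9 bears two double bonds to oxygen, one of them to O7. The other is an open chain from C5 through N3 to S6: C5 and N3 now share a triple bond, N3 bears a formal positive charge, and S6, now at the end of the chain, bears a formal negative charge.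

The numbers of 30 reactions of our own computing, each, as drawn, a loss of carbon dioxide from a 1,3,4-oxathiazol-2-one to a nitrile sulfide, stand together on a card (a summary in numbers, counted over reactions of one class) of this reaction's class; all of them start from a 1,3,4-oxathiazol-2-one with an aryl, hetaryl, alkyl or substituted alkyl group at position 5. A barrier counts from the minimum at the reactant end of the path; all energies are electronic, at ωB97M-V/def2-TZVP//B3LYP-D3(BJ)/def2-SVP in the gas phase. The card's barriers have a median of 42.1 kcal/mol; eight of ten lie between 38.6 kcal/mol and 43.3 kcal/mol. Tried on its own members, each left out in turn, the median of the others misses the calculated barrier by 1.7 kcal/mol on the mean; 70% of these estimates lie within two kcal/mol. Estimated from the other members alone, this reaction's barrier is 42.1 kcal/mol. For this reaction the calculation gives a barrier of 41.1 kcal/mol. Held against the range that eight in ten of the card's barriers fill, this barrier lies inside it. The estimate missed by 1.0 kcal/mol, too high; that is smaller than the card's mean error of 1.7 kcal/mol. At the saddle point, for C5-O7 the card's middle eight tenths run from 2.01 Å to 2.05 Å, the card's estimate is 2.04 Å, the calculated length 2.05 Å; for S6-C9 the card's middle eight tenths run from 2.18 Å to 2.25 Å, the card's estimate is 2.21 Å, the calculated length 2.19 Å.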